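In `[H]/[O+]=[C-:7]/[C:4](=[CH:2]\[OH:9])[CH3:6]>>O[C:7]#[C:4][CH:2]([OH:9])[CH3:6]`, C2-C6 has to form and C6-C4 has to break: the methyl group C6 leaves C4 and ends up on C2. What else has to change in the drawing? C2-C4 drops to a single bond, as does the bond between C7 and its oxygen, and the product joins C7 and C4 by a triple bond. The formal charges of the reactant, plus on the oxygen and minus on C7, are gone from the drawn product. At the saddle point, C2, C4 and C6 form a ring of three, and C7-C4 lies outside it. The saddle point and the minima on both sides were optimised at B3LYP-D3(BJ)/def2-SVP in gas phase. Every other level here is a single point on those geometries.

What does a careful reader need to know before trusting a barrier from one level? How high does the saddle point stand over the reactant minimum at each level? How far apart do the numbers stand? On which side of zero does the reaction energy lie at each?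

For all that follows, barriers are counted from the minimum at the reactant end of the path; unless something else is named they are given in electronic energy, in the gas phase, at B3LYP-D3(BJ)/def2-SVP. Begin with the geometries as they were found, where the calculation has a 62.7 kcal/mol barrier in electronic energy above the minimum at the reactant end of the path at B3LYP-D3(BJ)/def2-SVP in the gas phase. What becomes of that number when the same structures are taken to another level? The first single point yields a 62.5 kcal/mol barrier in electronic energy above the minimum at the reactant end of the path at B3LYP/def2-SVP//B3LYP-D3(BJ)/def2-SVP in the gas phase. The next one brings a 57.9 kcal/mol barrier in electronic energy above the minimum at the reactant end of the path at M06-2X/def2-TZVP//B3LYP-D3(BJ)/def2-SVP in the gas phase. The last single point returns a 59.8 kcal/mol barrier in electronic energy above the minimum at the reactant end of the path at ωB97M-V/def2-TZVP//B3LYP-D3(BJ)/def2-SVP in the gas phase.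

Now the two ends of the path, `[H]/[O+]=[C-]/C(C)=C\O` and `CC(O)C#CO`. Does the sign of the step's energy survive each change of level? The optimisation's own energies give a 3.5 kcal/mol reaction energy in electronic energy between the minima at the two ends of the path at B3LYP-D3(BJ)/def2-SVP in the gas phase. The first single point yields a 2.7 kcal/mol reaction energy in electronic energy between the minima at the two ends of the path at B3LYP/def2-SVP//B3LYP-D3(BJ)/def2-SVP in the gas phase. The next one brings a -4.8 kcal/mol reaction energy in electronic energy between the minima at the two ends of the path at M06-2X/def2-TZVP//B3LYP-D3(BJ)/def2-SVP in the gas phase. The last single point returns a -0.1 kcal/mol reaction energy in electronic energy between the minima at the two ends of the path at ωB97M-V/def2-TZVP//B3LYP-D3(BJ)/def2-SVP in the gas phase.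

One question remains: how large is each shift of the barrier, level by level, against the level of the geometries? Going from B3LYP-D3(BJ)/def2-SVP to B3LYP/def2-SVP//B3LYP-D3(BJ)/def2-SVP, in electronic energy in the gas phase, moves the barrier, counted from the minimum at the reactant end of the path, by 0.2 kcal/mol, which counts as about the same. For the next level, going from B3LYP-D3(BJ)/def2-SVP to M06-2X/def2-TZVP//B3LYP-D3(BJ)/def2-SVP, in electronic energy in the gas phase, lowers the barrier, counted from the minimum at the reactant end of the path, by 4.8 kcal/mol. And for the remaining one, going from B3LYP-D3(BJ)/def2-SVP to ωB97M-V/def2-TZVP//B3LYP-D3(BJ)/def2-SVP, in electronic energy in the gas phase, lowers the barrier, counted from the minimum at the reactant end of the path, by 2.9 kcal/mol.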